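`C[C:3]#[N+:2][C-:8](F)[CH:1]=[CH2:6]>>C[C:3]1=[N:2][C:8](F)=[CH:1][CH2:6]1`

`CC(=O)c1ccc([C-:8]([CH:1]=[CH2:6])[N+:2]#[C:3]C)cc1>>CC(=O)c1ccc([C:8]2=[CH:1][CH2:6][C:3](C)=[N:2]2)cc1`

Taken from left to right as drawn, the one reaction is a 1,5-electrocyclisation of a C-vinyl nitrile ylide and so is the other.

Both reactions are built on one framework: the five-atom chain C3, N2, C8, C1, C6, with a methyl group on C3. The left-hand side of each is an open chain with formal charges, positive on N2 and negative on C8, and the vinyl unit C1 and C6 is attached to C8. The right-hand side of each is an uncharged molecule with a five-membered ring of one nitrogen and four carbons.

The changes between the two sides are alike in the fluoro member and the 4-acetylphenyl member. The right-hand side has one bond that the left-hand side has not: C3-C6, which closes the ring. No bond between the labelled atoms is gone from the drawing. C1-C6, drawn double on the left, drops to a single bond, and C8-C1 rises to a double bond. C3-N2, drawn triple on the left, is drawn double on the right.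

The one group that is changed is the substituent on C8: a fluorine atom in the fluoro member, a 4-acetylphenyl group in the 4-acetylphenyl member. On both sides it stands directly on C8, an atom whose bonds change, and C8 is bonded to neither C3 nor C6. In the 4-acetylphenyl member a carbon of the benzene ring is the atom attached to C8. The acetyl group stands further off, at the para position of that ring.

Both reaction energies are defined alike: the difference between the reactant and the product, each at its lowest located minimum, with the left-hand side subtracted; which member has the lower, that is the more negative, reaction energy is said only for differences above 1.0 kcal/mol; what is compared throughout is the electronic reaction energy in the gas phase; the four numbers rest on the structures optimised at B3LYP-D3(BJ)/def2-SVP.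

The fluoro member's reaction energy at B3LYP/def2-SVP amounts to -43.5 kcal/mol, the 4-acetylphenyl member's to -42.0 kcal/mol; the fluoro member's reaction energy is the lower of the two, by 1.5 kcal/mol.

At B3LYP-D3(BJ)/def2-SVP the fluoro member shows a reaction energy of -45.0 kcal/mol, the 4-acetylphenyl member one of -42.4 kcal/mol: the fluoro member is lower in reaction energy by 2.6 kcal/mol.

The difference, the 4-acetylphenyl member's reaction energy less the fluoro member's, is what a formal exchange would cost or give: the 4-acetylphenyl member's reaction forwards together with the fluoro member's backwards.

The step from B3LYP/def2-SVP to B3LYP-D3(BJ)/def2-SVP changes the reaction energy of the fluoro member by -1.5 kcal/mol and that of the 4-acetylphenyl member by -0.4 kcal/mol; the difference was +1.5 kcal/mol and becomes +2.6 kcal/mol: a change of 1.1 kcal/mol.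

From 98 reactions of this class 112 pairs were formed and counted: one reaction energy shifts by 0.9 kcal/mol and a pair's difference by 0.5 kcal/mol (median sizes); in eight pairs out of ten the difference changes by 1.0 kcal/mol at most; for the 85 pairs that can be ranked at B3LYP/def2-SVP, the ranking at B3LYP-D3(BJ)/def2-SVP is the same in 77, reversed in none and too close to call in 8; this pair is part of that count.

In the case of one more pair from this class, carry the difference at B3LYP/def2-SVP over unchanged; eight times out of ten the difference at B3LYP-D3(BJ)/def2-SVP lies within 1.0 kcal/mol of that; the lower member stays the lower in 77 of 85 pairs that can be ranked; for a single reaction energy the median shift is 0.9 kcal/mol, above the difference's 0.5 kcal/mol yet under two times that; what is measured is the change of level, not the error of either level.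

Carried over unchanged, this pair's difference would be off by 1.1 kcal/mol, outside the 1.0 kcal/mol allowed; at B3LYP/def2-SVP as at B3LYP-D3(BJ)/def2-SVP, the lower reaction energy belongs to the fluoro member.

How often such an estimate holds was counted on some computed cases of the class; for further cases it may hold less often.

On the same geometries the more reliable ωB97M-V/def2-TZVP gives reaction energies of -53.9 kcal/mol for the fluoro member and -52.0 kcal/mol for the 4-acetylphenyl member.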